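`C=CC[N+:6](=[CH2:2])[O-:1].CNC(=O)[CH:7]=[CH2:4]`

Note to self, reading the groups straight off the drawing: an allyl group sits on N6, the atom between the reacting C2 and O1, and a methylcarbamoyl group sits on the reacting C7, in `C=CC[N+:6](=[CH2:2])[O-:1].CNC(=O)[CH:7]=[CH2:4]>>C=CC[N:6]1[CH2:2][CH2:4][C@H:7](C(=O)NC)[O:1]1`. The step drawn here, read from left to right, is a 1,3-dipolar cycloaddition of a nitrone to an alkene. On the left, `C=CC[N+:6](=[CH2:2])[O-:1]` is the nitrone: N6 has a formal plus charge and a double bond to the methylene carbon C2, and O1 on N6 has a formal minus charge. The other molecule, `[CH2:4]=[CH:7]C(=O)NC`, is the alkene: C4 is its unsubstituted methylene end, double-bonded to C7, and C7 carries one hydrogen and the methylcarbamoyl group. On the right, `C=CC[N:6]1[CH2:2][CH2:4][C@H:7](C(=O)NC)[O:1]1` is a single neutral molecule with a saturated five-membered ring of O1, N6, C2, C4 and C7. Two bonds are new: C2-C4 forms between the two methylene carbons, and O1-C7 forms between the oxygen and the carbon with the amide group. C2-N6 drops to a single bond, and C4-C7 drops to a single bond too. N6 ends up with three single bonds, to O1, C2 and the allyl carbon, and no formal charge. C7 is a stereocentre in the product, drawn with one defined configuration. By reaction energy is meant the difference between the separate, relaxed molecules of the two sides; the comparison is of electronic energies in the gas phase; one set of geometries, optimised at B3LYP-D3(BJ)/def2-SVP, serves both levels. For this step the calculation gives a reaction energy of -27.4 kcal/mol at B3LYP/def2-SVP and of -36.0 kcal/mol at B3LYP-D3(BJ)/def2-SVP: the reaction energy shifts by -8.6 kcal/mol. Among the 482 steps counted for this class, the median shift is -7.4 kcal/mol, with eight of ten between -9.0 kcal/mol and -6.1 kcal/mol; this step, one of those counted, lies inside that span. With a further step of this class in hand, the estimate of the reaction energy at B3LYP-D3(BJ)/def2-SVP is the value at B3LYP/def2-SVP less 7.4 kcal/mol, usually to within 1.6 kcal/mol, that span's farthest reach from its median; such a margin covers the move from one level to the other and says nothing of the error left at the second. This step by the rule: -27.4 kcal/mol less 7.4 kcal/mol comes to -34.8 kcal/mol, against -36.0 kcal/mol at B3LYP-D3(BJ)/def2-SVP, a gap of 1.2 kcal/mol, inside the margin.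

How often such an estimate holds was counted on some computed cases of the class; for further cases it may hold less often.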